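`Cl[C:5]#[N+:9][O-:8].CCN(C)[C:3]#[N:4]`

Chlorine sits directly on C5 of `Cl[C:5]#[N+:9][O-:8]`; C5 is triply bonded to N9, which carries O8, with the formal plus on N9 and the formal minus on O8. In `CCN(C)[C:3]#[N:4]` the reacting carbon C3 carries an amino nitrogen bearing one ethyl and one methyl group, and C3 is triply bonded to the terminal nitrogen N4. The whole step as drawn: `Cl[C:5]#[N+:9][O-:8].CCN(C)[C:3]#[N:4]>>CCN(C)[c:3]1[o:8][n:9][c:5](Cl)[n:4]1`. As drawn, from left to right, this step is a 1,3-dipolar cycloaddition of a nitrile oxide to a cyano group. Two bonds form: C5-N4 joins the chlorine-bearing carbon to the cyano nitrogen, and O8-C3 joins the oxygen to the amino-bearing carbon. C5-N9 drops to a double bond, and N4-C3 drops to a double bond. The product `CCN(C)[c:3]1[n:4][c:5](Cl)[n:9][o:8]1` has a five-membered ring in the order C3, O8, N9, C5, N4, and no formal charges. In it C3 has the amino nitrogen, O8 and N4 as neighbours, and C5 has chlorine, N9 and N4. Every barrier is taken from the separated molecules; nothing was optimised in a solvent model: the gas-phase geometries are kept, and the energy in such a model is computed on them as they are; one level serves throughout, B3LYP-D3(BJ)/def2-SVP, and the energies are electronic. This step's barrier is 5.0 kcal/mol in the gas phase and 10.0 kcal/mol in a conductor-like polarizable continuum model of acetonitrile, and the shift is +5.0 kcal/mol. Looking at all 66 counted steps of this class, eight of ten shifts lie from +2.7 kcal/mol to +5.1 kcal/mol, around a median of +3.7 kcal/mol; this step, itself counted, lies within that span. Where a further step of this class comes in, the barrier in the gas phase plus 3.7 kcal/mol serves as the estimate of the one in the conductor-like model of acetonitrile; the margin on that is 1.4 kcal/mol, the farthest that the span runs from its median; that margin is on the change of medium alone. Taking this step as the case, 5.0 kcal/mol plus 3.7 kcal/mol is 8.7 kcal/mol, and the calculation in the conductor-like model of acetonitrile has 10.0 kcal/mol; the two lie 1.3 kcal/mol apart, inside the margin; the barrier in the gas phase, left as it is, lies 5.0 kcal/mol from the value computed in the conductor-like model of acetonitrile.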